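`[CH2:7]=[N+:8]=[N-:9].CS[C:2](C)=[CH2:4]`

The ring of reacting atoms at the saddle point has five members, C7, N8, N9, C2 and C4, and the reaction as drawn carries their labels: `[CH2:7]=[N+:8]=[N-:9].CS[C:2](C)=[CH2:4]>>CS[C@@:2]1(C)[N:9]=[N:8][CH2:7][CH2:4]1`. One partner, `[CH2:7]=[N+:8]=[N-:9]`, is diazomethane, a chain of three atoms with two hydrogens on C7, a formal positive charge on N8 and a formal negative charge on N9. The other partner, `[CH2:4]=[C:2](C)SC`, is an alkene with a methylene end, C4, and a substituted end, C2, which bears a methyl group and a methylthio group. The sulfur of the methylthio group is bonded directly to C2, and it carries a methyl group of its own. The product, `CS[C@:2]1(C)[CH2:4][CH2:7][N:8]=[N:9]1`, contains a five-membered ring, which runs from C2 through N9, N8, C7 and C4 and back to C2.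

The step drawn here, read from left to right, is a 1,3-dipolar cycloaddition of a diazo compound to an alkene.

Two bonds form in this step. C7-C4 joins the carbon end of the diazo unit to the methylene end of the alkene, and N9-C2 joins the terminal nitrogen of the diazo unit to the substituted end of the alkene. C7-N8 drops to a single bond, and C4-C2 drops to a single bond. The link between N8 and N9 is drawn as a double bond on both sides of the arrow, while the formal charges on these two atoms are absent from the drawn product. Every atom of the two reactants is retained in the product.

The substituents at the reacting atoms are easily listed. C7 and C4 each bear two hydrogens, N8 and N9 bear no group at all, and C2 bears both the methyl and the methylthio group. In the drawn product, C7 and C4 are two methylene groups bonded to each other. C2 there has four different neighbours, namely sulfur, the methyl carbon, N9 and C4, and it is drawn with one configuration. The drawing also fixes one orientation of the partners, with C2 meeting N9 and C4 meeting C7. From the saddle point of this step, the path was traced down to both of its ends.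

Energies are electronic, at B3LYP-D3(BJ)/def2-SVP in the gas phase, counted from the complex of the two partners; how far a bond has come means the share made of its change in Wiberg bond order between the path's two ends. This step's barrier is 18.6 kcal/mol and its reaction energy -28.9 kcal/mol. At the saddle point C7-C4 measures 2.20 Å (bond order 0.37) and N9-C2 measures 2.40 Å (bond order 0.25). There the two forming bonds have come 32% of their way on the mean; in its class, 657 steps computed alike, the median is 34% and eight of ten lie between 27% and 39%: this step lies inside that span. Of these steps the half with a reaction energy of -23.3 kcal/mol or under has its saddle points at a median of 32%, the other half at 37%: in this class the bonds have come less far at the saddle points of the more downhill steps; this step is of the more downhill half. From class to class: of the 87 classes computed alike, the third whose median reaction energies are the most downhill (-107.9 kcal/mol to -31.5 kcal/mol) has its classes' saddle points at a median of 27%, the middle third 39%, the third at the uphill end (-9.5 kcal/mol to +39.7 kcal/mol) 51%; this step's class, at -23.3 kcal/mol, is of the middle third; for related steps textbooks know this direction, the more downhill the earlier the saddle point, as the Hammond postulate. Eight of ten or more of the steps of this step's class keep within 7 points of its median; allow for as much on a next step of the class; less far the more downhill that next step is. At the more reliable ωB97M-V/def2-TZVP the median reaction energy for this step's class would be about -31 kcal/mol in place of -23.3 kcal/mol.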